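I take the step as drawn: `N#Cc1ccc([N:4]=[N+:6]=[N-:8])cc1.CO[C:1]#[C:2]C>>CO[c:1]1[n:4](-c2ccc(C#N)cc2)[n:6][n:8][c:2]1C`. The forecaster thought the methoxy group on C1 would push electron density onto C2. It reasoned that C2 would then be the nucleophilic carbon. It reasoned that the cyano group on the aryl ring would pull density from the azide, which would make the azide a better acceptor. It thought the terminal nitrogen N8 should be the electrophilic end. It expected N8 to meet C2 as the main contact. It expected N8-C2 to be fairly advanced at the saddle point and N4-C1 to be noticeably longer. It reasoned that this donor and this acceptor would narrow the frontier gap, so the barrier should sit below that of a plain alkyne. It concluded that both forming bonds would still be well beyond their final lengths, so the saddle point should be early.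

Now I read the drawing for myself. The step drawn here, read from left to right, is a 1,3-dipolar cycloaddition of an azide to an alkyne. Partner A is `N#Cc1ccc([N:4]=[N+:6]=[N-:8])cc1`, which bears N4, N6 and N8, and partner B is `C[C:2]#[C:1]OC`, which bears C1 and C2. N4 carries the aryl ring with its cyano group. N6 stands in the middle of the azide chain, with a formal plus charge. N8 stands at its end, with a formal minus charge. C1 carries the methoxy group. C2 carries the methyl group. Two bonds form: N4-C1 and N8-C2. A ring of five atoms closes in the product: C1, N4, N6, N8 and C2. I commit to that reading and move on.

I start with the distances of the two new bonds. The calculation has N4-C1 measuring 2.22 Å at the transition state. The forecast of 2.40 Å for N4-C1 turned out 0.18 Å too long. I go to the other new bond. The optimised structure has N8-C2 measuring 2.21 Å. The forecast of 2.15 Å for N8-C2 turned out 0.06 Å too short, which counts as a hit. For scale, I set beside these two N4-C1 measuring 1.37 Å at the product end of the path and N8-C2 measuring 1.37 Å.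

I need a yardstick now. By bond order is meant the Wiberg bond order in the IAO basis, by charge the IAO charge, at B3LYP-D3(BJ)/def2-SVP. How far have the new bonds come? I read a bond order of 0.23 for N4-C1 at the transition state and a bond order of 0.27 for N8-C2. N4-C1 has covered 20% of the way to its product bond order, and N8-C2 has covered 21% of the way to its product bond order. The two forming bonds have made 20% of their change in bond order on average. I also note a synchronicity of 0.97 at the transition state. The three old bonds of the two partners carry a bond order of 1.41 for N4-N6 at the transition state, a bond order of 2.14 for N6-N8 and a bond order of 2.40 for C1-C2. The blind forecast that the transition state would be early holds: the saddle point is early.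

The frontier orbitals are my next stop. The gap from the HOMO of partner A to the LUMO of partner B at B3LYP-D3(BJ)/def2-SVP, 8.4 eV, is larger than the gap from the HOMO of partner B to the LUMO of partner A at B3LYP-D3(BJ)/def2-SVP, 4.1 eV. Which way does charge pass between the two partners? Partner B has given up 0.06 e of charge at the transition state, and partner A has taken up 0.06 e of charge at the transition state.

That leaves the energies, and I fix my terms for them. Here the level is ωB97M-V/def2-TZVP//B3LYP-D3(BJ)/def2-SVP in the gas phase, energies are told in electronic energy and a barrier is measured from the complex of the two partners, save where something else is named. Over the whole path I get a reaction energy that comes to -69.5 kcal/mol in electronic energy between the minima at the two ends of the path at ωB97M-V/def2-TZVP//B3LYP-D3(BJ)/def2-SVP in the gas phase. One question remains: how high is the climb? With the saddle point and the minima on both sides kept as optimised at B3LYP-D3(BJ)/def2-SVP, the barrier in electronic energy above the complex of the two partners in the gas phase comes to 20.4 kcal/mol at B3LYP-D3(BJ)/def2-SVP, 20.0 kcal/mol at PBE0-D3(BJ)/def2-SVP, 25.4 kcal/mol at ωB97X-D/6-311+G(d,p), 26.6 kcal/mol at ωB97X-D/def2-TZVP and 24.5 kcal/mol at ωB97M-V/def2-TZVP. The blind forecast of 19.0 kcal/mol for the barrier in electronic energy above the complex of the two partners at ωB97M-V/def2-TZVP//B3LYP-D3(BJ)/def2-SVP in the gas phase turned out 5.5 kcal/mol too low.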